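At the reactant end of the path stands `N#C[C:7]#[C:9][C:2](=O)[NH2:8]`, with every bond still as drawn. A cyano group sits on the alkyne carbon C7, C7 is joined by a triple bond to C9, and C9 carries the amide carbon C2, which holds a carbonyl oxygen and the amino nitrogen N8. The product is `N#C[C:7](=[C:9]=[C:2]=O)[NH2:8]`. Here the amino group stands on C7, and C7, C9, C2 and the oxygen make up a chain of cumulated double bonds. Reading one structure against the other gives the list of changes. N8-C7 forms. N8-C2 breaks. C9-C7 drops to a double bond, and C2-C9 rises to a double bond. The whole reaction reads `N#C[C:7]#[C:9][C:2](=O)[NH2:8]>>N#C[C:7](=[C:9]=[C:2]=O)[NH2:8]`. The amino group thus moves from one end of a three-carbon unit to the other, and N8, C2, C9 and C7, the reacting atoms, form a ring of four atoms at the transition state.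

Several things are open. How high is the barrier for such a shift? Where on the path does the transition state lie? Does the path hold a minimum between its two ends? How do the lengths of N8-C7 and N8-C2 stand at chosen points along the way?

Two conventions are needed for what comes next. On the bonding side, the charges are IAO charges and the bond orders are of Wiberg's kind, in the IAO basis. On the energy side, the level is B3LYP-D3(BJ)/def2-SVP in the gas phase and the energies are given in electronic energy, unless something else is named; a barrier is counted from the minimum at the reactant end of the path.

The two bonds to nitrogen are the ones to watch, and a point in the opening part of the stretch gives their state: at 26% of the stretch of the path in which the bonds change the electronic energy at B3LYP-D3(BJ)/def2-SVP in the gas phase is 51.9 kcal/mol above the minimum at the reactant end of the path, with N8-C7 at 2.38 Å (bond order 0.06), N8-C2 at 1.49 Å (0.95).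

The next thing to look for is the top of the profile. According to the calculation, the transition state lies at 41% of the stretch of the path in which the bonds change. Its height appears as a barrier in electronic energy above the minimum at the reactant end of the path at B3LYP-D3(BJ)/def2-SVP in the gas phase that comes to 67.5 kcal/mol. A single-point energy on the same geometry yields a barrier in electronic energy above the minimum at the reactant end of the path at ωB97M-V/def2-TZVP//B3LYP-D3(BJ)/def2-SVP in the gas phase that comes to 65.7 kcal/mol. On its character, judged by how far the bond changes have come, the transition state is early.

As for the progress of each nitrogen bond, N8-C7 reaches half of its change at 44% of the stretch of the path in which the bonds change, and N8-C2 reaches half of its change at 48% of that stretch. On the question of a minimum along the way, the path runs in two stages through a single transition state, with no minimum between them.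

What remains is the product end, where the amino group stands on C7 and the cumulated chain is complete: at 100% of the stretch of the path in which the bonds change the electronic energy at B3LYP-D3(BJ)/def2-SVP in the gas phase is 18.2 kcal/mol above the minimum at the reactant end of the path, with N8-C7 at 1.41 Å (bond order 1.11), N8-C2 at 2.81 Å (0.04).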